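`C[C:5](=[C:3]=O)/[C:4](C)=[CH:8]/C`

Student: When this vinylketene closes to the cyclobutenone, what happens along the way, and how high is the hill?

Tutor: Start with the ring of four atoms in which everything takes place: C3, C5, C4 and C8. In the reactant `C[C:5](=[C:3]=O)/[C:4](C)=[CH:8]/C` they form an open chain. C3 is the ketene carbon, which carries the oxygen and is doubly bonded to C5. C5 bears a methyl group and is singly bonded to C4. C4 bears a methyl group as well and is doubly bonded to C8, the chain end with one hydrogen and one methyl group. In the product `C[C:5]1=[C:4](C)[CH:8](C)[C:3]1=O` the two ends of the chain are joined, so a four-membered ring has closed.

Now list the changes as the drawings show them. C8-C3 forms. C5-C3 drops to a single bond. C5-C4 rises to a double bond. C4-C8 drops to a single bond. The oxygen stays doubly bonded to C3 in both drawings, and all three methyl groups stay where they are.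

That leaves several things open, and I will put them as questions. Does the closure pass through any resting place on the way? Where on the path does the transition state lie? How far has the new bond come at that place? And how high is the barrier?

Two conventions are needed for the walk. On how a bond is gauged, by bond order is meant the Wiberg bond order in the IAO basis. On the heights, energies are given in electronic energy at B3LYP-D3(BJ)/def2-SVP in the gas phase, unless something else is named, and a barrier is counted from the minimum at the reactant end of the path.

As for the shape of the route, the path has a single stage.

Now walk from the reactant end and keep your eye on the gap between the two chain ends, C8 and C3. The calculation gives this station on the way up: 26% into the stretch of the path in which the bonds change, the electronic energy at B3LYP-D3(BJ)/def2-SVP in the gas phase stands at 16.4 kcal/mol above the minimum at the reactant end of the path; C8-C3 is 2.35 Å long (bond order 0.17).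

Next, ask where the top is. According to the calculation, the transition state comes at 47% of the stretch of the path in which the bonds change, and judged by how far the bond changes have come, the transition state is central. For the new bond itself, C8-C3 is half changed at 51% of the stretch of the path in which the bonds change.

Then look at the same two atoms on the product side of the top. There, by the calculation, 77% into the stretch of the path in which the bonds change, the electronic energy at B3LYP-D3(BJ)/def2-SVP in the gas phase stands at 11.8 kcal/mol above the minimum at the reactant end of the path; C8-C3 is 1.79 Å long (bond order 0.77). Set the length and the bond order of this station beside those of the one on the way up, and read for yourself what has happened to the ring.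

What remains is your question about the hill. For the path just walked, the calculation gives a barrier of 21.3 kcal/mol in electronic energy above the minimum at the reactant end of the path at B3LYP-D3(BJ)/def2-SVP in the gas phase. On the same geometries, the second calculation gives a barrier of 22.9 kcal/mol in electronic energy above the minimum at the reactant end of the path at ωB97M-V/def2-TZVP//B3LYP-D3(BJ)/def2-SVP in the gas phase.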